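`C[C:4](=[CH2:9])[CH2:6][O:7][S@:3](=O)c1cccc(C#N)c1`

Begin with the ring of five atoms in which the bonds change: S3, O7, C6, C4 and C9, and back to S3. Here is the drawing you work from: `C[C:4](=[CH2:9])[CH2:6][O:7][S@:3](=O)c1cccc(C#N)c1>>C[C:4]([CH2:9][S:3](=O)(c1cccc(C#N)c1)=[O:7])=[CH2:6]`. Now go round the ring. C9-S3 forms, and C6-O7 breaks. C4-C6 rises to a double bond, C9-C4 drops to a single bond, and O7-S3 rises to a double bond. The methyl group stays on C4, and the benzene ring with its cyano group stays on S3, as does the second oxygen. The step drawn here, read from left to right, is a [2,3] rearrangement of an allyl sulfinate to an allyl sulfone.

What is open now? How high is the barrier of this step? Does that height depend on the kind of energy you quote? From which point do you count it? And where does the step end in energy?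

Before you take any number, fix the terms: unless the sentence names something else, read every energy as electronic energy at ωB97M-V/def2-TZVP on geometries from B3LYP-D3(BJ)/def2-SVP in the gas phase and every barrier as measured from the reactant at its lowest located minimum. Begin with the bare electronic energy, where the saddle point stands at a 37.4 kcal/mol barrier at ωB97M-V/def2-TZVP//B3LYP-D3(BJ)/def2-SVP in the gas phase, in electronic energy, above the reactant at its lowest located minimum. What happens with zero-point energy? You get a 36.1 kcal/mol barrier at ωB97M-V/def2-TZVP//B3LYP-D3(BJ)/def2-SVP in the gas phase, in electronic energy with zero-point energy, above the reactant at its lowest located minimum. And with enthalpy? Here the step has a 36.0 kcal/mol barrier at ωB97M-V/def2-TZVP//B3LYP-D3(BJ)/def2-SVP in the gas phase, in enthalpy, above the reactant at its lowest located minimum.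

The free energy of activation is the gap in free energy between the transition state and the reactant from which the step sets out. For this step the calculation finds a 36.4 kcal/mol barrier at ωB97M-V/def2-TZVP//B3LYP-D3(BJ)/def2-SVP in the gas phase, in free energy (harmonic, 1 atm), above the reactant at its lowest located minimum. Going from electronic energy to free energy (harmonic, 1 atm) at B3LYP-D3(BJ)/def2-SVP in the gas phase moves the barrier, counted from the reactant at its lowest located minimum, by 1.0 kcal/mol: the two values count as about the same. Treat the low modes after Grimme and you arrive at a 36.2 kcal/mol barrier at ωB97M-V/def2-TZVP//B3LYP-D3(BJ)/def2-SVP in the gas phase, in free energy (low modes after Grimme, 1 atm), above the reactant at its lowest located minimum. What about the standard state? The harmonic treatment gives a 36.4 kcal/mol barrier at ωB97M-V/def2-TZVP//B3LYP-D3(BJ)/def2-SVP in the gas phase, in free energy (harmonic, 1 M), above the reactant at its lowest located minimum. The Grimme treatment gives a 36.2 kcal/mol barrier at ωB97M-V/def2-TZVP//B3LYP-D3(BJ)/def2-SVP in the gas phase, in free energy (low modes after Grimme, 1 M), above the reactant at its lowest located minimum.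

From where do you count? One molecule enters this step, so you have no separated partners and no complex to choose between. Is there another place to start from? Yes: the calculation also has a 36.1 kcal/mol barrier at ωB97M-V/def2-TZVP//B3LYP-D3(BJ)/def2-SVP in the gas phase, in electronic energy, above the minimum at the reactant end of the path.

Where does the step lead? The step shows a 2.1 kcal/mol reaction energy at B3LYP-D3(BJ)/def2-SVP in the gas phase, in electronic energy, between the minima at the two ends of the path. The step has a -11.7 kcal/mol reaction energy at ωB97M-V/def2-TZVP//B3LYP-D3(BJ)/def2-SVP in the gas phase, in electronic energy, between the minima at the two ends of the path.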